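Start with what stays the same on both sides of the step: every atom keeps its bonded partners, every ring stays whole, and the drawing at the end is the drawing at the start. Here are your cases: `[O:3]=[C:4]([NH:5][c:1]1ncc(c(-c2ccccc2)n1)-c1cccc(Cl)c1)[CH2:2]C(C)C`, molecule A, and `c1c(ccc(F)c1)Cn1c(C)c[cH:11][c:8](c1=O)[NH:9][C:7](C1CCCCCC1)=[O:10]`, molecule B. In each the step is a turn about the carbon-nitrogen bond in an N-aryl amide. Where do the numbers in this account come from? Both energies and geometries were taken from a neural network potential named OrbMol v2.

Now read the moving part in each drawing, and begin with the likeness. N5 and N9 each hold a hydrogen, a carbonyl carbon and a ring carbon. O3 sits on C4 and O10 sits on C7, and in both cases the axis runs from the carbonyl carbon to the nitrogen. Then look at the neighbours. In molecule A, C1 lies between both nitrogens of a pyrimidine ring, and C4 carries an isobutyl group through C2. In molecule B, C8 belongs to a pyridone ring and stands beside that ring's carbonyl, and C7 carries a cycloheptyl ring. How far do the differences reach? The molecules differ in more than the groups beside the axis. Further out, the pyrimidine ring bears a chlorophenyl group and a phenyl group, while the pyridone ring bears a methyl group and a fluorobenzyl group.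

Take molecule A first, and use O3 as your marker while C4 turns against N5. Who keeps O3 company? The side of O3 of molecule A is held by H5 at the start and by C1 at the end. What does the axis do on the way? C4-N5 of molecule A is 1.39 Å at the start, 1.45 Å in the transition state and 1.39 Å at the end. Does anything travel along? The group joined through C2-C4 of molecule A turns as well. And what does the passage cost? Counting starts at the starting minimum, with gas-phase electronic energy. You pay a climb of 11.3 kcal/mol to the saddle point for molecule A. One starting conformer of each molecule was followed. The second minimum of molecule A sits 2.5 kcal/mol above the first.

Now turn to molecule B, with O10 as your marker. Who trades places here? C8 and H9 of molecule B trade places: C8 is on the side of O10 at the start, H9 at the end. The torsion angle O10-C7-N9-C8 of molecule B is about 5° at the start, -64° at the saddle and about 175° at the end. At the saddle point the dihedral angle O10-C7-N9-H9 of molecule B comes to 66°; it is about 180° at the start and about 20° at the end. What about the axis? C7-N9 of molecule B moves from 1.37 Å through 1.45 Å at the saddle point to 1.38 Å. And the carbonyl? C7-O10 of molecule B is 1.22 Å at the start, 1.20 Å at the transition state and 1.21 Å at the end. What happens at the nitrogen itself? The angle sum at N9 of molecule B reads about 340° at the saddle, against 360° at the start and 357° at the end. Now picture the whole arrangement from above the carbonyl carbon. At the transition state both groups on N9 of molecule B lean toward O10, one on each face of the carbonyl plane. Watch the pyridone ring as well. A turn about C8-N9 of molecule B comes with the motion. The tilt about C8-N9, counted from flat, of molecule B moves from about 5° through about 30° in the transition state to about 55°. What is the price this time? Here you face a 17.5 kcal/mol barrier for molecule B. Counted from the start, the final form of molecule B is 7.0 kcal/mol higher. Add a return barrier of molecule B of 10.5 kcal/mol.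

OrbMol v2 imitates ωB97M-V with def2-TZVPD. Keep the reach of these figures in view as you read them. One saddle point was computed for each molecule, and more may exist. How do the climbs compare? The barrier of molecule B is 6.2 kcal/mol higher than that of molecule A.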